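`OC[C:5]#[CH:8].C[S:4][OH:9]`

The bonds to be made and broken are C8-H9, C5-S4 and O9-H9, in the reaction `OC[C:5]#[CH:8].C[S:4][OH:9]>>C[S@:4]([C:5](CO)=[CH2:8])=[O:9]`. The step drawn here, read from left to right, is a syn addition of a sulfenic acid to an alkyne over five centres, giving the vinyl sulfoxide. The alkyne `[CH:8]#[C:5]CO` is a terminal one: C8 carries a hydrogen, and C5 carries a hydroxymethyl group. The sulfenic acid `C[S:4][OH:9]` has a methyl group and O9 on S4, and H9 sits on O9. O9-H9 breaks, and H9 ends up on C8. New in the vinyl sulfoxide `[CH2:8]=[C:5](CO)[S@@:4](C)=[O:9]` are C8-H9 and C5-S4. C8-C5 drops to a double bond, with C8 as a methylene end and C5 bearing S4 and the hydroxymethyl group. S4, a stereocentre as drawn, carries the methyl group, C5 and a doubly bonded O9. Barriers from the separated molecules, in electronic energy, in the gas phase, on geometries optimised at B3LYP-D3(BJ)/def2-SVP. Between B3LYP-D3(BJ)/def2-SVP and B3LYP-D3(BJ)/def2-TZVP this step's barrier moves by +3.0 kcal/mol: from 3.8 kcal/mol to 6.8 kcal/mol. In its class 338 steps are computed alike, median move +1.7 kcal/mol; between +1.2 kcal/mol and +2.8 kcal/mol fall eight of ten moves: this step lies over the upper end of that span. The class's median added to the barrier at B3LYP-D3(BJ)/def2-SVP estimates the barrier at B3LYP-D3(BJ)/def2-TZVP for a next step computed alike, 1.1 kcal/mol being the allowance: of the steps counted, eight of ten or more bear that out. Taken as it is, this step's barrier at B3LYP-D3(BJ)/def2-SVP misses the one at B3LYP-D3(BJ)/def2-TZVP by 3.0 kcal/mol; counting the median in, the sum is 5.5 kcal/mol, the distance 1.3 kcal/mol: outside the allowance. The 338 steps counted include this step.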